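Which bonds change in this step, what stands at its reacting atoms, and how high is its barrier? In `CCC/C(C)=[C:4]1\[CH2:9][C:7](=O)[O:1]1>>CCCC(C)=[C:4]=[CH2:9].O=[C:7]=[O:1]`, C7 bears a carbonyl oxygen, C9 is a methylene carbon, and C4 carries a double bond to a carbon outside the ring, which has a methyl group and a propyl group on it. The step drawn here, read from left to right, is a loss of carbon dioxide from a 4-alkylidene beta-lactone to an allene. The reactant is a four-membered ring, with O1 joined to C7 and C4, and C9 joined to C7 and C4. Neither C4 nor C7 carries a hydrogen. The ring bond C9-C7 breaks, and the ring bond O1-C4 breaks. C9-C4 rises to a double bond; C4 then stands between two double bonds in the allene `[CH2:9]=[C:4]=C(C)CCC`, with C9 as its methylene end. C7-O1 rises to a double bond, and C7 holds O1 and the carbonyl oxygen in `O=C=O`, each by a double bond. One level serves throughout, B3LYP-D3(BJ)/def2-SVP, and the energies are electronic; barriers are heights above the reactant at its lowest located minimum; every structure stays as optimised in the gas phase; a solvent model changes the energy alone. In the gas phase this step's barrier is 45.1 kcal/mol; in a conductor-like polarizable continuum model of acetonitrile it is 41.5 kcal/mol, a shift of -3.6 kcal/mol with the change of medium. In the class as counted, 60 steps, the shifts centre on a median of -2.1 kcal/mol, with eight of ten inside -3.6 kcal/mol to -0.5 kcal/mol; this step belongs to those counted and lies at the lower edge of that span. As for a further step of this class, to get the barrier in the conductor-like model of acetonitrile, take 2.1 kcal/mol off the one in the gas phase; the margin that goes with the estimate is 1.6 kcal/mol (so far does the span reach from its median); what the margin covers is the shift's spread among the counted steps, not a model's error; with 1.6 kcal/mol of margin on 2.1 kcal/mol, eight cases of ten share the sign of the shift, while its size runs from -3.6 kcal/mol to -0.5 kcal/mol. Taking this step as the case, 45.1 kcal/mol less 2.1 kcal/mol is 43.0 kcal/mol; the calculation in the conductor-like model of acetonitrile gives 41.5 kcal/mol; the two lie 1.5 kcal/mol apart, inside the margin; without the 2.1 kcal/mol of the rule the gap is 3.6 kcal/mol.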